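What could the forecaster see? It had the structures, the bonds that change, the level and the medium, while every number of the calculation stayed out of its view. The reaction as drawn is `C/[N:6]=[C:3](\C)[O:1][c:4]1ccccc1-c1ccoc1>>C[N:6]([C:3](C)=[O:1])[c:4]1ccccc1-c1ccoc1`. As drawn, from left to right, this step is a Chapman rearrangement.

What changes in the drawing? On the left, the ring carbon C4 is bonded to O1, and O1 is bonded to C3. C3 also carries a methyl group and a double bond to N6, and N6 carries a second methyl group. The benzene ring bears a five-membered furan ring on the position next to the oxygen-bearing carbon. On the right, the same ring carbon is bonded to N6. The C4-N6 bond forms and the C4-O1 bond breaks. As drawn, O1-C3 rises to a double bond and C3-N6 drops to a single bond.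

How much should this cost? The forecaster reasoned that the aryl group would have to pass between two atoms held on one carbon. It expected C4 to be bonded partially to both of them on the way. The forecaster thought that C4 would pay for turning partly tetrahedral. It judged that the furanyl group would do little for the negative charge building up on the ring. The nitrogen lone pair should reach a nearby carbon and yet be poorly aligned with it. The forecaster argued that a methyl group on nitrogen would add a further cost beside the substituted ring. All of this was expected to go into the barrier.

What should the saddle point look like? The forecaster pictured C4 roughly midway between N6 and O1. Both partial bonds should be stretched to about the same length. The forecaster expected the forming bond to be slightly longer than the breaking bond, with the attack still developing. It thought that the rigid arrangement would keep the structure central.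

What does the step cost in energy? Here energies are given in electronic energy at ωB97M-V/def2-TZVP//B3LYP-D3(BJ)/def2-SVP in the gas phase, unless something else is named, and a barrier is counted from the minimum at the reactant end of the path. The step as a whole has a reaction energy of -17.4 kcal/mol in electronic energy between the minima at the two ends of the path at ωB97M-V/def2-TZVP//B3LYP-D3(BJ)/def2-SVP in the gas phase. The climb to the saddle point comes out as a barrier in electronic energy above the minimum at the reactant end of the path at ωB97M-V/def2-TZVP//B3LYP-D3(BJ)/def2-SVP in the gas phase that comes to 40.5 kcal/mol. The blind forecast of 42.0 kcal/mol for the barrier in electronic energy above the minimum at the reactant end of the path at ωB97M-V/def2-TZVP//B3LYP-D3(BJ)/def2-SVP in the gas phase lies 1.5 kcal/mol over the calculated value and counts as a hit.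

How long are the two partial bonds? The breaking bond opens with a C4-O1 distance of 1.39 Å at the reactant end of the path and comes to a C4-O1 distance of 1.70 Å at the transition state. The forecast of 1.92 Å for C4-O1 is 0.22 Å longer than the calculated value. For the forming bond the calculation has a C4-N6 distance of 1.43 Å at the product end of the path and a C4-N6 distance of 1.82 Å at the transition state. The forecast of 1.95 Å for C4-N6 is 0.13 Å longer than the calculated value and counts as a hit.

How do the two heteroatoms carry charge? Here charges are IAO charges and bond orders are Wiberg bond orders in the IAO basis, at B3LYP-D3(BJ)/def2-SVP. The nitrogen stands as N6 with a charge of -0.32 e at the reactant end of the path and then as N6 with a charge of -0.22 e at the transition state. The oxygen stands as O1 with a charge of -0.34 e at the reactant end of the path and then as O1 with a charge of -0.40 e at the transition state.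

How far have the bonds come at the saddle point? The optimised structure has C4-N6 with a bond order of 0.52 and C4-O1 with a bond order of 0.58. Around C3 it has O1-C3 with a bond order of 1.25 and C3-N6 with a bond order of 1.57. C4-N6 stands at 52% of its change in bond order, and C4-O1 stands at 40% of its change in bond order. On average the two forming and breaking bonds stand at 46% of their change in bond order. In the calculation, the path runs in one stage. The blind forecast that the transition state would be central holds: this is a central transition state.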